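Reading the groups off the drawing first: in `C[C:3](C[N:4](C)[C:6](N)=O)=[O:2]>>C[C:3]1([O:2][C:6](N)=O)C[N:4]1C` the left side has a ketone carbon, C3, with O2 double-bonded to it, and one methylene away sits N4, which carries a methyl group and the urea carbon C6. By its class are meant the steps of two public data sets, computed anew, that share its pattern of bonds formed, broken and changed in order between the same elements.

Rest of the reactant, `C[C:3](=[O:2])C[N:4](C)[C:6](N)=O`, for later me. C3 also carries a methyl group, so the ketone has a methyl group on one side and the methylene on the other. C6 bears its own carbonyl oxygen and an unsubstituted amino group besides N4, and that carbonyl oxygen carries no label. N4 has three bonds to carbon: the methylene, the methyl group and C6. There are no formal charges on either side, and no bond to hydrogen is on the list of changes.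

Now the bonds. N4-C3 forms, and C6-O2 forms. N4-C6 breaks. C3-O2 drops to a single bond. That makes two bonds formed and one broken, plus the order change at C3-O2. Seen from C6, the step trades N4 for O2 as a neighbour. At the saddle point the reacting atoms form a ring of four atoms: C3, O2, C6 and N4.

What is new in the product, `C[N:4]1C[C:3]1(C)[O:2][C:6](N)=O`: a three-membered ring made of C3, the methylene carbon and N4. C3 now bears the methyl group and O2 as well as its two ring bonds, and N4 keeps its methyl group as its one bond outside the ring. O2 links C3 to C6, and C6 now heads a carbamate, with its carbonyl oxygen and amino group in place.

Geometries from B3LYP-D3(BJ)/def2-SVP; on them electronic energies in the gas phase, barriers from the minimum at the reactant end of the path. The barrier of this step: 65.5 kcal/mol at B3LYP/def2-SVP; 65.1 kcal/mol at B3LYP-D3(BJ)/def2-SVP; the move, -0.4 kcal/mol. Of its class 96 steps are computed alike: for them that move has a median of -0.3 kcal/mol, and eight of ten lie between -1.0 kcal/mol and +0.2 kcal/mol: this step lies inside that span. Between B3LYP/def2-SVP and B3LYP-D3(BJ)/def2-SVP the class's median move is small, -0.3 kcal/mol: on a next step of this class computed alike it is the allowance that counts: 0.7 kcal/mol around the barrier at B3LYP/def2-SVP with the median added, as in eight of ten or more of these steps. For this step the sum is 65.2 kcal/mol and the barrier at B3LYP-D3(BJ)/def2-SVP 65.1 kcal/mol: 0.1 kcal/mol apart, within the allowance; without the median added the miss is 0.4 kcal/mol; this step is one of the 96 steps counted.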